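`COC(=O)[C:2]1=[CH:7][C@H:4]2[CH2:8][CH2:5][C@@H:1]1[C:3](C#N)=[C:9]2C#N`

The bonds that have to be broken and made all run between the labelled atoms C1 to C5 and C7 to C9 of this reaction: `COC(=O)[C:2]1=[CH:7][C@H:4]2[CH2:8][CH2:5][C@@H:1]1[C:3](C#N)=[C:9]2C#N>>COC(=O)[c:2]1[cH:7][cH:4][c:9](C#N)[c:3](C#N)[cH:1]1.[CH2:8]=[CH2:5]`. The step drawn here, read from left to right, is a retro-Diels-Alder loss of an alkene from a bicyclooctadiene to an arene. The reactant, `COC(=O)[C:2]1=[CH:7][C@H:4]2[CH2:8][CH2:5][C@@H:1]1[C:3](C#N)=[C:9]2C#N`, is a bicyclic molecule with two bridgehead carbons, C1 and C4, each bearing one hydrogen. These two atoms are the stereocentres of the drawing, and three bridges of two carbons join them. One bridge is C2 and C7, drawn with a double bond: C2 is bonded to C1 and bears the methyl ester group, while C7 is bonded to C4 and bears one hydrogen. Another bridge is C3 and C9, also drawn with a double bond: C3 is bonded to C1, C9 is bonded to C4, and each bears a cyano group. The third bridge is a saturated pair of methylene carbons, C5 and C8, with C5 bonded to C1 and C8 bonded to C4. C4-C8 and C1-C5 break, and these are the two bonds that go. C5-C8 rises to a double bond, and that pair of carbons leaves as ethene, `C=C`. In the remaining ring, C4-C7, C4-C9, C2-C1 and C1-C3 gain double-bond character, while C7-C2 and C3-C9 drop from drawn double bonds to ring bonds of the arene. The methyl ester group and both cyano groups stay attached where they were. New in `COC(=O)[c:2]1[cH:7][cH:4][c:9](C#N)[c:3](C#N)[cH:1]1` is the six-membered benzene ring of C1, C2, C7, C4, C9 and C3, with the ester on C2, cyano groups on C3 and C9, and hydrogens on C1, C4 and C7. Counted from the reactant at its lowest located minimum; in this class one molecule passes through the saddle point; all at B3LYP-D3(BJ)/def2-SVP in the gas phase, the geometries and harmonic frequencies too. Added here is the change in zero-point energy, the energy that a molecule's vibrations keep even at absolute zero. The barrier goes from 30.4 kcal/mol in electronic energy to 27.4 kcal/mol with zero-point energy: by -3.0 kcal/mol. Over 113 counted reactions of the class: a median of -2.7 kcal/mol, -3.0 kcal/mol to -2.5 kcal/mol for four in five. For a further reaction of the class: its electronic barrier less 2.7 kcal/mol, margin 0.3 kcal/mol: enough in at least four of five counted reactions. Here: 30.4 kcal/mol less 2.7 kcal/mol leaves 27.7 kcal/mol, against 27.4 kcal/mol computed: 0.3 kcal/mol apart, inside the margin.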